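I start with what the forecaster could see. It saw the two drawn structures, the list of bonds that change, the method and the medium. It saw no energy, no length, no bond order. I put myself in the same seat and look at the reactant, `C[NH:7][NH:4][NH:1][CH:2]=[CH2:8]`.

The chain is easy to read. A methyl group sits on N7. N7 is bonded to N4, N4 to N1, N1 to C2, and C2 carries a double bond to C8. Three nitrogens in a row, then a vinyl group. Now the product, `C[NH:7][CH2:8]/[CH:2]=[NH+:1]/[NH-:4]`. N7 has left N4 and sits on C8. N4-N7 breaks. N7-C8 forms. C2-C8 drops to a single bond. N1-C2 rises to a double bond. As drawn, N1 bears a formal positive charge and N4 a formal negative one, and the two are neighbours. The reacting atoms N7, N4, N1, C2 and C8 close a ring of five atoms at the transition state. That much is free to anyone.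

Now the retold reasoning. The forecaster reasoned that the bond between N4 and N7 should be weak and cheap to break. It thought that the lone pair on N4 would push against the lone pair on N7 and help the departure. The forecaster judged the bond-making side to be the harder part. It reasoned that C8 and the attacking N7 would be mismatched in polarity, so the new bond should get no strong help. The forecaster concluded that the migration would have to rely on the cyclic overlap of the five atoms. From this it guessed its barrier. The forecaster pictured the charged product as costly without a solvent, and it inferred that the transition state would come late. It expected both changing bonds to be stretched to one and the same length at that point.

I turn to the geometry, bond by bond. I take the new bond to begin with. The optimised saddle point has an N7-C8 distance of 1.58 Å at the transition state, and the finished bond shows an N7-C8 distance of 1.46 Å at the product end of the path. On this length, the blind forecast of 2.05 Å for N7-C8 at the transition state is 0.47 Å longer than the calculated value.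

Then the bond that goes. It starts from an N4-N7 distance of 1.41 Å at the reactant end of the path. At the saddle point I find an N4-N7 distance of 1.77 Å at the transition state. The forecast of 2.05 Å for N4-N7 is 0.28 Å longer than the calculated value.

Lengths are one measure. How far has each bond come in its bond order? A convention is needed here: charges are IAO charges and bond orders are Wiberg bond orders in the IAO basis. In the calculation, N7-C8 has made 80% of its change in bond order at the transition state. For the other bond, N4-N7 has made 36% of its change in bond order. I commit to the sequence as computed: along the path N4-N7 lags behind N7-C8. And on average the two forming and breaking bonds stand at 58% of their change in bond order at the transition state. Where does that put the saddle point along the path? The blind forecast that the transition state would be late does not hold: the transition state is central.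

What happens to the charges on the two atoms that join? N7 goes from a charge of -0.31 e on N7 at the reactant end of the path to a charge of -0.16 e on N7 at the transition state. C8 goes from a charge of -0.39 e on C8 at the reactant end of the path to a charge of -0.16 e on C8 at the transition state. I note them and move on.

The energy is left. I fix the convention once: energies are given in electronic energy at B3LYP-D3(BJ)/def2-SVP in the gas phase, unless something else is named, and a barrier is counted from the minimum at the reactant end of the path. How high is the climb? I check the two other functionals on the same geometries to begin with. One gives a barrier of 56.4 kcal/mol in electronic energy above the minimum at the reactant end of the path at M06-2X/def2-TZVP//B3LYP-D3(BJ)/def2-SVP in the gas phase. The second gives a barrier of 55.0 kcal/mol in electronic energy above the minimum at the reactant end of the path at ωB97M-V/def2-TZVP//B3LYP-D3(BJ)/def2-SVP in the gas phase. At the level of the geometry itself, the path shows a barrier of 55.8 kcal/mol in electronic energy above the minimum at the reactant end of the path at B3LYP-D3(BJ)/def2-SVP in the gas phase. Against that number, the blind forecast of 33.0 kcal/mol for the barrier in electronic energy above the minimum at the reactant end of the path at B3LYP-D3(BJ)/def2-SVP in the gas phase lies 22.8 kcal/mol under the calculated value.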